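How can one saddle point carry several different barriers?

Start with the bonds that have to be made and broken, in the step as drawn: `O=C(C(F)(F)F)[C:8]1=[CH:7][C:4](=O)[CH2:9]1>>O=C(C(F)(F)F)[C:8]([CH:7]=[C:4]=O)=[CH2:9]`. C4-C9 breaks, and it is the one bond drawn as lost. C4-C7 rises to a double bond, C8-C9 rises to a double bond, and C7-C8 drops to a single bond. The four-membered ring of the reactant is gone in the product, and the carbonyl carrying the trifluoromethyl group stays on C8. The step drawn here, read from left to right, is an electrocyclic ring opening of a cyclobutenone to a vinylketene.

Three things are open. How high does the path climb from `O=C1C=C(C(=O)C(F)(F)F)C1`? What becomes of that number when the kind of energy changes? And what becomes of it when the method changes on the same geometries?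

A first number needs a convention: what follows is electronic energy at ωB97M-V/def2-TZVP on geometries from B3LYP-D3(BJ)/def2-SVP in the gas phase, with each barrier counted from the reactant at its lowest located minimum, wherever nothing else is named. This step carries a barrier of 28.7 kcal/mol at ωB97M-V/def2-TZVP//B3LYP-D3(BJ)/def2-SVP in the gas phase, in electronic energy, above the reactant at its lowest located minimum. That bare electronic energy is the bottom rung of the ladder, so now go up it. Add zero-point energy and the calculation arrives at a barrier of 27.1 kcal/mol at ωB97M-V/def2-TZVP//B3LYP-D3(BJ)/def2-SVP in the gas phase, in electronic energy with zero-point energy, above the reactant at its lowest located minimum. Enthalpy comes out as a barrier of 27.1 kcal/mol at ωB97M-V/def2-TZVP//B3LYP-D3(BJ)/def2-SVP in the gas phase, in enthalpy, above the reactant at its lowest located minimum. Free energy enters next, with a barrier of 27.5 kcal/mol at ωB97M-V/def2-TZVP//B3LYP-D3(BJ)/def2-SVP in the gas phase, in free energy (harmonic, 1 atm), above the reactant at its lowest located minimum.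

A free energy for a dissolved species refers to a standard state, the chosen concentration at which each species is taken to be present. Switching the standard state brings a barrier of 27.5 kcal/mol at ωB97M-V/def2-TZVP//B3LYP-D3(BJ)/def2-SVP in the gas phase, in free energy (harmonic, 1 M), above the reactant at its lowest located minimum. The treatment of the low modes is the next change, and it yields a barrier of 27.3 kcal/mol at ωB97M-V/def2-TZVP//B3LYP-D3(BJ)/def2-SVP in the gas phase, in free energy (low modes after Grimme, 1 atm), above the reactant at its lowest located minimum. With that treatment and the molar standard state, the step shows a barrier of 27.3 kcal/mol at ωB97M-V/def2-TZVP//B3LYP-D3(BJ)/def2-SVP in the gas phase, in free energy (low modes after Grimme, 1 M), above the reactant at its lowest located minimum. The same passage appears as a plain shift as well: going from electronic energy to free energy (low modes after Grimme, 1 M) at B3LYP-D3(BJ)/def2-SVP in the gas phase lowers the barrier, counted from the reactant at its lowest located minimum, by 1.4 kcal/mol.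

Now hold the structures still and ask what other methods make of them. On the geometries optimised at B3LYP-D3(BJ)/def2-SVP, the saddle point's and those of the minima on both sides, the barrier in electronic energy above the reactant at its lowest located minimum in the gas phase comes to 25.7 kcal/mol at B3LYP-D3(BJ)/def2-SVP, 29.3 kcal/mol at M06-2X/6-31G(d), 28.1 kcal/mol at M06-2X/def2-TZVP, 27.5 kcal/mol at PBE0-D3(BJ)/def2-TZVP and 28.7 kcal/mol at ωB97M-V/def2-TZVP. What does each method add to the figure of the geometry's own method? With B3LYP-D3(BJ)/def2-SVP as the reference, M06-2X/6-31G(d)//B3LYP-D3(BJ)/def2-SVP gives a barrier, counted from the reactant at its lowest located minimum, that is 3.6 kcal/mol higher, in electronic energy in the gas phase. Staying with the same functional on the other basis set, with B3LYP-D3(BJ)/def2-SVP as the reference, M06-2X/def2-TZVP//B3LYP-D3(BJ)/def2-SVP gives a barrier, counted from the reactant at its lowest located minimum, that is 2.4 kcal/mol higher, in electronic energy in the gas phase. Turning to the remaining functional, with B3LYP-D3(BJ)/def2-SVP as the reference, PBE0-D3(BJ)/def2-TZVP//B3LYP-D3(BJ)/def2-SVP gives a barrier, counted from the reactant at its lowest located minimum, that is 1.8 kcal/mol higher, in electronic energy in the gas phase.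

Where does the step lead? The path closes with a -7.7 kcal/mol reaction energy at B3LYP-D3(BJ)/def2-SVP in the gas phase, in electronic energy, between the minima at the two ends of the path. It also closes with a -5.3 kcal/mol reaction energy at ωB97M-V/def2-TZVP//B3LYP-D3(BJ)/def2-SVP in the gas phase, in electronic energy, between the minima at the two ends of the path.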